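`FC(F)[CH2:4][OH:8].COC(OC)[CH:3]=[O:1]`

Each side of the reaction holds two neutral molecules. In the first partner, C4 carries a difluoromethyl group, two hydrogens, of which one is H4, and the oxygen O8, and O8 carries the hydrogen H8. In the second partner, C3 is a carbonyl carbon with O1 double-bonded to it; C3 also bears a hydrogen, and next to it stands a carbon with two methoxy groups. The reaction as drawn is `FC(F)[CH2:4][OH:8].COC(OC)[CH:3]=[O:1]>>FC(F)[CH:4]=[O:8].COC(OC)[CH2:3][OH:1]`.

The step drawn here, read from left to right, is an uncatalysed transfer of two hydrogens from an alcohol to a carbonyl group.

Two bonds break, H4-C4 and O8-H8, and two form, H4-C3 and H8-O1. C4-O8 rises to a double bond, and C3-O1 drops to a single bond. H4 thus moves from carbon to carbon and H8 from oxygen to oxygen. Both hydrogens end on the molecule with the two methoxy groups, and the difluoromethyl group ends on the new carbonyl carbon C4.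

Following the path takes the energy and the lengths and bond orders of these bonds. By bond order is meant the Wiberg bond order in the IAO basis. Unless something else is named, barriers are counted from the complex of the two partners and given in electronic energy, in the gas phase, at B3LYP-D3(BJ)/def2-SVP.

The atoms to look at are H4, between C4 and C3, and H8, between O8 and O1. The point at 3% of the stretch of the path in which the bonds change has an electronic energy at B3LYP-D3(BJ)/def2-SVP in the gas phase of 12.9 kcal/mol above the complex of the two partners, with 1.89 Å for H4-C3 (bond order 0.05), 1.64 Å for H8-O1 (0.10), 1.11 Å for H4-C4 (0.87), 0.98 Å for O8-H8 (0.76).

Where does the transition state lie along the stretch? 49% of the stretch of the path in which the bonds change lies before the transition state. The four forming and breaking bonds have made 51% of their change in bond order at the transition state, on average: by that measure (under 40% early, over 60% late) it is central; where it lies on the way, in per cent of the stretch, is another measure.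

How high does the energy stand at that transition state? In the calculation the climb comes out as a barrier of 31.9 kcal/mol at B3LYP-D3(BJ)/def2-SVP in the gas phase, in electronic energy, above the complex of the two partners. Next to it stands a barrier of 37.4 kcal/mol at ωB97M-V/def2-TZVP//B3LYP-D3(BJ)/def2-SVP in the gas phase, in electronic energy, above the complex of the two partners.

Do the two new bonds, H4-C3 and H8-O1, change together or one after the other? Along the path H8-O1 and H4-C3 change together. H4-C3 has made half of its change by 50% of the stretch of the path in which the bonds change, and H8-O1 has made half of its change by 48% of that stretch.

And how do the two bonds that break, H4-C4 and O8-H8, stand to one another? O8-H8 and H4-C4 are about equally far along at the transition state. H4-C4 has made half of its change by 49% of the stretch of the path in which the bonds change, and O8-H8 has made half of its change by 48% of that stretch.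

The path runs in one stage. Turn again to H4 and H8, now with C3 and O1 as their partners. The point at 74% of the stretch of the path in which the bonds change has an electronic energy at B3LYP-D3(BJ)/def2-SVP in the gas phase of 21.1 kcal/mol above the complex of the two partners, with 1.12 Å for H4-C3 (bond order 0.81), 0.98 Å for H8-O1 (0.73), 1.68 Å for H4-C4 (0.12), 1.52 Å for O8-H8 (0.14).

At 74% of that stretch the path is not yet at its end: the energy there lies 17.0 kcal/mol above the minimum at the product end of the path. The calculation gives a reaction energy of 4.1 kcal/mol at B3LYP-D3(BJ)/def2-SVP in the gas phase, in electronic energy, between the minima at the two ends of the path.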